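How much does the barrier of this ring closure care whether the nitrogen of the reacting double bond carries a methoxymethyl group or a cyclopropyl group?

Here are the two reactions, the methoxymethyl member `Cl[C:8]#[N+:3][N-:7]c1ccccc1.COC[N:5]=[CH2:4]>>COC[N:5]1[C:8](Cl)=[N:3][N:7](c2ccccc2)[CH2:4]1` and the cyclopropyl member `Cl[C:8]#[N+:3][N-:7]c1ccccc1.C1CC1[N:5]=[CH2:4]>>Cl[C:8]1=[N:3][N:7](c2ccccc2)[CH2:4][N:5]1C1CC1`. The partner `Cl[C:8]#[N+:3][N-:7]c1ccccc1` is common to both. In it, C8 carries the chlorine and is triple-bonded to N3, which has a formal plus charge. N3 is joined to N7, which has a formal minus charge and holds the phenyl ring. In the other partner, N5 is double-bonded to C4, a methylene end, and N5 also holds the group that varies. In one member that group is joined to N5 through its methylene carbon; in the other, through a carbon of a three-membered ring.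

Two bonds form, C8-N5 and N7-C4, and they close a five-membered ring of C8, N3, N7, C4 and N5. N5-C4 drops to a single bond and C8-N3 drops to a double bond. The group that varies stands directly on N5, an atom that takes on a new bond. Nothing else differs between the two reactions.

That leaves several open questions. How high is each barrier? How far has each new bond come at the transition state? What charge does N5 carry there? Where does each step end?

Unless something else is named, an energy here is an electronic energy at ωB97M-V/def2-TZVP on geometries from B3LYP-D3(BJ)/def2-SVP in the gas phase and a barrier is counted from the separated molecules. In the calculation, going from the methoxymethyl member to the cyclopropyl member raises the barrier in electronic energy above the separated molecules at ωB97M-V/def2-TZVP//B3LYP-D3(BJ)/def2-SVP in the gas phase by 2.4 kcal/mol, from 2.5 kcal/mol to 4.9 kcal/mol.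

Now for the two transition states. The bond orders are of Wiberg's kind, in the IAO basis and the charges are IAO charges, at B3LYP-D3(BJ)/def2-SVP. On their position along the path, the transition state is early in both members.

The bond to look at here is C8-N5, which ties the changed nitrogen to the chlorine-bearing carbon. The two members are about the same in the share of its change in bond order that C8-N5 has made, the charge on N7 and the charge on C4, all at the transition state.

The other new bond joins the phenyl-bearing nitrogen to the methylene end. Here the calculation finds that N7-C4 has made 14% of its change in bond order at the transition state of the methoxymethyl member, and that N7-C4 has made 9% of its change in bond order at the transition state of the cyclopropyl member.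

Next comes the nitrogen that holds the group. The charge on N5 at the transition state of the methoxymethyl member, -0.26 e, is more negative than that at the transition state of the cyclopropyl member, -0.20 e. Across the forming bond from it, the optimised structures have C8 with a charge of -0.01 e at the transition state of the methoxymethyl member, beside C8 with a charge of -0.03 e at the transition state of the cyclopropyl member.

Both reactions end in the same kind of ring, `COC[N:5]1[CH2:4][N:7](c2ccccc2)[N:3]=[C:8]1Cl` and `Cl[C:8]1=[N:3][N:7](c2ccccc2)[CH2:4][N:5]1C1CC1`, with chlorine still on C8 and phenyl still on N7. For the whole step, the reaction energy in electronic energy between the separate, relaxed molecules of the two sides at ωB97M-V/def2-TZVP//B3LYP-D3(BJ)/def2-SVP in the gas phase for the methoxymethyl member, -73.2 kcal/mol, is lower than that for the cyclopropyl member, -70.7 kcal/mol.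

For one more look at the two barriers, the barrier in electronic energy above the separated molecules at B3LYP-D3(BJ)/def2-SVP in the gas phase for the cyclopropyl member, 1.3 kcal/mol, is higher than that for the methoxymethyl member, -1.6 kcal/mol.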